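`N[CH2:6][C@H:2](N)[CH:1]=O`

An amino group sits on C6 and another on the neighbouring C2, and C2 also bears the aldehyde carbon C1, in the reaction drawn as `N[CH2:6][C@H:2](N)[CH:1]=O>>N/[CH:6]=[CH:2]/N.O=[CH2:1]`. The class of this step gathers steps that start from one molecule, drawn from two public data sets and recomputed alike, in each of which, as here, a carbon-hydrogen bond forms, a carbon-carbon bond breaks, a carbon-hydrogen bond breaks and a carbon-carbon single bond becomes a double bond. In the steps of one class the same bonds change and the same ones share an atom; the members have at most 10 non-hydrogen atoms.

The reactant is an aldehyde with a three-carbon chain: C1 is the carbonyl carbon, C2 is a stereocentre bearing one hydrogen, and C6 is a methylene carbon that holds H6 and one further hydrogen. The bond C6-H6 breaks and C1-H6 forms, carrying H6 from C6 to C1. In the same step C2-C1 breaks, and C2-C6 rises to a double bond. At the saddle point the reacting atoms C1, C2, C6 and H6 form a ring of four atoms. One molecule gives two. C1 ends as the carbon of formaldehyde, where it now bears the oxygen, its aldehyde hydrogen and the former H6. The other product is a diaminoethene: C2 and C6 now each bear one amino group and one hydrogen on the new double bond, with the amino groups trans as drawn, and C2 is a stereocentre no longer.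

Counted from the minimum at the reactant end of the path: electronic energies, gas phase, geometries from B3LYP-D3(BJ)/def2-SVP throughout. Between B3LYP/def2-SVP and B3LYP-D3(BJ)/def2-SVP this step's barrier moves by -0.1 kcal/mol: from 55.3 kcal/mol to 55.2 kcal/mol. The 309 steps of its class computed alike show -0.2 kcal/mol in the median for that change, eight of ten between -0.6 kcal/mol and +0.3 kcal/mol: this step lies inside that span. In the median the class hardly moves, by -0.2 kcal/mol: what matters is the allowance; what carries over to a next step computed alike is the barrier at B3LYP/def2-SVP plus the class's median, with an allowance of 0.5 kcal/mol, as an estimate of the barrier at B3LYP-D3(BJ)/def2-SVP: the sum lay that near in eight of ten or more of the steps counted. This step's own barriers, 55.3 kcal/mol at B3LYP/def2-SVP and 55.2 kcal/mol at B3LYP-D3(BJ)/def2-SVP, differ by 0.1 kcal/mol; the class's median added gives a sum of 55.1 kcal/mol, 0.1 kcal/mol away: within the allowance. This step is one of the 309 steps counted.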